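What barrier does the step `CC(=O)[N-:9]/[N+:2](C)=[N:6]/C.CO[C:3](C)=[CH2:7]>>CO[C@:3]1(C)[N:9](C(C)=O)[N:2](C)[N:6](C)[CH2:7]1` have, and what do its bonds look like at the transition state? The forecaster could see the structures, the bonds that change and what was asked; it could see no number of the calculation.

As drawn, from left to right, this step is a 1,3-dipolar cycloaddition of an azimine to an alkene.

Partner A is `C/[N:6]=[N+:2](\C)[N-:9]C(C)=O`, which bears N2, N6 and N9, and partner B is `[CH2:7]=[C:3](C)OC`, which bears C3 and C7. Read from the drawing, N9 of partner A carries the acetyl group and a formal negative charge, N2 carries a methyl group and a formal positive charge, and N6 carries the other methyl group. C3 of partner B carries a methoxy group and a methyl group, and C7 is the methylene end of the double bond. N6-C7 and N9-C3 form, while N6-N2 and C7-C3 each drop to a single bond. The product `CO[C@@]1(C)CN(C)N(C)N1C(C)=O` holds a five-membered ring, and no formal charge remains.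

The forecaster reasoned that N9 should be the nucleophilic end of partner A and N6 the electrophilic end. It reasoned that the methoxy group should push electron density onto C7 and leave C3 as the carbon that accepts electrons. It thought that electronic pairing should draw N9 toward C3. It argued that the methyl and methoxy groups on C3 and the acetyl group on N9 should obstruct that approach. The forecaster judged that the bare terminal carbon C7 should be much less obstructed. So the forecaster expected N6-C7 to be the shorter of the two forming bonds at the transition state, and it expected N9-C3 to be the longer. The forecaster reasoned that partner A should have a low-lying electronic gap and that partner B should be a strong donor. It expected both features to ease the climb from the complex. The forecaster pictured both bonds as partly formed at the saddle point, and it concluded that the transition state should be central.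

Now the calculation. The path has a single stage, and its saddle point is the structure to measure. The optimised structure has N6-C7 at 2.00 Å at the transition state. The forecast of 2.25 Å for N6-C7 is 0.25 Å longer than the calculated value. On the acetyl-bearing side of partner A, the same structure has N9-C3 at 2.26 Å. The forecast of 2.45 Å for N9-C3 is 0.19 Å longer than the calculated value. For comparison, the path closes with N6-C7 at 1.45 Å at the product end of the path and N9-C3 at 1.49 Å.

Next come the electrons: charges are IAO charges and bond orders are Wiberg bond orders in the IAO basis, at B3LYP-D3(BJ)/def2-SVP. On the methylene end the calculation records a charge of -0.44 e on C7 at the reactant end of the path and then a charge of -0.32 e on C7 at the transition state. Its neighbour goes from a charge of 0.23 e on C3 at the reactant end of the path to a charge of 0.27 e on C3 at the transition state. The two forming bonds stand at an N6-C7 bond order of 0.48 and an N9-C3 bond order of 0.28. Within partner A the calculation has an N6-N2 bond order of 1.30, and within partner B it has a C7-C3 bond order of 1.36. Read against both ends of the path, N6-C7 has made 48% of its change in bond order, and N9-C3 has made 30% of its change in bond order. The two forming bonds have made 39% of their change in bond order on average, with a synchronicity of 0.77 at the transition state. As for where the transition state lies on the path, the blind forecast that the transition state would be central does not hold: the saddle point is early.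

With the geometry and the bonds in hand, the energies are next. Unless something else is named, an energy here is an electronic energy at ωB97M-V/def2-TZVP on geometries from B3LYP-D3(BJ)/def2-SVP in the gas phase, and a barrier is counted from the complex of the two partners. The transition state computed for this step is the exo one. Endo and exo go by the alkene's methyl group here, and not by its ether group. The saddle point can be split into the two partners and the interaction between them. The 11.4 kcal/mol of electronic energy to distort partner A, the 15.0 kcal/mol of electronic energy to distort partner B and the electronic interaction energy of -17.7 kcal/mol between them add up to the barrier of 8.7 kcal/mol in electronic energy above the separated molecules at B3LYP-D3(BJ)/def2-SVP in the gas phase. Between the two partners, the electronic distortion energy of partner B at B3LYP-D3(BJ)/def2-SVP in the gas phase, 15.0 kcal/mol, is larger than that of partner A, 11.4 kcal/mol. Across the whole step, the calculation has a reaction energy of -29.9 kcal/mol in electronic energy between the minima at the two ends of the path at ωB97M-V/def2-TZVP//B3LYP-D3(BJ)/def2-SVP in the gas phase. For the climb that the question asks about, the calculation arrives at a barrier of 24.4 kcal/mol in electronic energy above the complex of the two partners at ωB97M-V/def2-TZVP//B3LYP-D3(BJ)/def2-SVP in the gas phase. The blind forecast of 16.0 kcal/mol for the barrier in electronic energy above the complex of the two partners at ωB97M-V/def2-TZVP//B3LYP-D3(BJ)/def2-SVP in the gas phase lies 8.4 kcal/mol under the calculated value.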